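`CC(C)(C)C[C@:8]1([Br:4])[N:9]=[N:2]1`

Which groups sit on the reacting carbon? C8 carries bromine, as Br4, and a methylene group bearing a tert-butyl group, in the step drawn as `CC(C)(C)C[C@:8]1([Br:4])[N:9]=[N:2]1>>CC(C)(C)C[C:8][Br:4].[N:9]#[N:2]`. The step drawn here, read from left to right, is a loss of dinitrogen from a diazirine to a carbene.

Which atoms make up the ring? In `CC(C)(C)C[C:8]1([Br:4])[N:9]=[N:2]1` the three ring atoms are C8, N9 and N2, with N9 and N2 joined by a double bond. C8 has four bonds: to N9, to N2, to Br4 and to the methylene carbon.

Which bonds change? Two bonds break, C8-N9 and C8-N2, and the ring opens at C8. N9 and N2 stand joined by a triple bond in the product `N#N`.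

What is new at C8? In `CC(C)(C)C[C:8][Br:4]` C8 is a carbene carbon with two bonds, one to Br4 and one to the methylene carbon.

Barriers from the reactant at its lowest located minimum, in electronic energy, in the gas phase, on geometries optimised at B3LYP-D3(BJ)/def2-SVP. From B3LYP-D3(BJ)/def2-SVP to B3LYP-D3(BJ)/def2-TZVP this step's barrier goes from 34.8 kcal/mol to 29.5 kcal/mol: by -5.3 kcal/mol. The class's own record, 57 steps computed alike: a median move of -4.3 kcal/mol, eight of ten from -5.3 kcal/mol to -3.3 kcal/mol: this step lies at the lower edge of that span. What to allow for on a next step of this class computed alike: 1.0 kcal/mol around the barrier at B3LYP-D3(BJ)/def2-SVP with the class's median added, as in eight of ten or more of these steps. Left as it stands, this step's 34.8 kcal/mol at B3LYP-D3(BJ)/def2-SVP lies 5.3 kcal/mol from its barrier at B3LYP-D3(BJ)/def2-TZVP; once the median is added the distance is 1.0 kcal/mol (the sum: 30.5 kcal/mol): within the allowance. The 57 steps counted do not include this step.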